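Before trusting any barrier, look at what is drawn: `[C@H]1([C@]([C:1]([O-:6])=O)(C)Oc2ccc(C(C)C)cc2)CCc2c1ccc(c2)Cl.[CH3:9][Cl:3]>>[C@@]([C@@H]1c2ccc(cc2CC1)Cl)(Oc1ccc(C(C)C)cc1)(C)[C:1](=O)[O:6][CH3:9].[Cl-:3]`. O6 is a carboxylate oxygen with the formal negative charge, and its carbon C1 is joined to a carbon that also bears a methyl group, an aryl ether oxygen and a ring carbon of the chlorinated bicycle. C9 is a methyl carbon whose one other neighbour besides its three hydrogens is Cl3. In the drawing, O6-C9 forms and C9-Cl3 breaks, and the negative charge appears on chloride beside a methyl ester. The drawing shows a halide displacement at carbon by a carboxylate.

What has to be known before a height can be quoted for this step? Which kind of energy is meant, and what serves as the zero? A neural network potential named OrbMol v2 yielded the energies and structures. For the figures below, gas-phase electronic energy is meant, measured from the separate molecules, except where stated. The calculation finds a 7.7 kcal/mol barrier, in electronic energy, above the separated molecules. The barrier is that of one initial conformer.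

Is bare electronic energy the right kind to quote? The next kind to test is free energy. The treatment of low modes after Grimme gives each vibration an entropy between that of a harmonic oscillator and that of a free rotor, closer to the rotor the softer the vibration, while zero-point energy and enthalpy stay harmonic. Treated in this way, the same saddle point carries a 19.5 kcal/mol barrier, in free energy (low modes after Grimme, 298 K, 1 atm), above the separate molecules. Free energy instead of electronic energy raises the barrier from the separated molecules by 11.8 kcal/mol.

And what of the other zero, with the two partners in contact? The electronic barrier is 10.5 kcal/mol higher from the complex of the two partners than from the separate molecules. Read from there, the saddle point carries an 18.2 kcal/mol barrier, in electronic energy, above the partners' complex. Its counterpart is a 19.6 kcal/mol barrier, in free energy, above the partners' complex. The potential mimics ωB97M-V with def2-TZVPD.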